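`C=C[N:6]=[N+:2]=[N-:8].FC(F)(F)C[C:3]#[CH:7]>>C=C[n:6]1[n:2][n:8][cH:7][c:3]1CC(F)(F)F`

`C=C[N:6]=[N+:2]=[N-:8].CCCC[C:3]#[CH:7]>>C=C[n:6]1[n:2][n:8][cH:7][c:3]1CCCC`

One class holds both reactions shown: taken from left to right as drawn, either one is a 1,3-dipolar cycloaddition of an azide to an alkyne.

The single change between the two structures is one group: the trifluoromethyl member carries a trifluoromethyl group where the propyl member carries a propyl group. On the left-hand side of each reaction stand two molecules: vinyl azide, the same in both members, with its vinyl group on N6 and the chain N6, N2, N8; and a terminal alkyne whose triple bond joins C7, which bears a hydrogen, to C3. On the right-hand side stands one molecule with a five-membered triazole ring made of N6, N2, N8, C7 and C3. Two bonds form, the same two in both members: N6-C3 and N8-C7. The right-hand side has lost the carbon-carbon triple bond of the alkyne, with C3 and C7 now neighbours in the ring, and the formal charges on N2 and N8 are gone. The changed group stands on none of these atoms. On both sides it sits on a methylene carbon bonded to C3, one carbon away from that atom, which on the right-hand side is the ring atom next to N6.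

Reaction energies are ranked with their signs, the more negative being the lower, and not ranked at 1.0 kcal/mol or less apart; the four numbers rest on the structures optimised at B3LYP-D3(BJ)/def2-SVP; for both members the reaction energy is taken between the separate, relaxed molecules of the two sides, right-hand side less left-hand side; neither the kind of energy nor the medium changes: each number is an electronic reaction energy in the gas phase.

For the reaction energy at B3LYP/def2-SVP the calculation returns -66.2 kcal/mol for the trifluoromethyl member and -65.0 kcal/mol for the propyl member; the two differ by 1.2 kcal/mol, with the trifluoromethyl member the lower.

At B3LYP-D3(BJ)/def2-SVP the trifluoromethyl member shows a reaction energy of -72.3 kcal/mol, the propyl member one of -71.5 kcal/mol, 0.8 kcal/mol from each other: no lower member is named.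

The difference, the propyl member's reaction energy less the trifluoromethyl member's, is what a formal exchange would cost or give: the propyl member's reaction forwards together with the trifluoromethyl member's backwards.

As the level changes, the trifluoromethyl member's reaction energy shifts by -6.1 kcal/mol, the propyl member's by -6.5 kcal/mol; the difference was +1.2 kcal/mol and becomes +0.8 kcal/mol: a change of 0.4 kcal/mol.

For 420 pairs from 327 reactions of the class, the median sizes are 6.4 kcal/mol for the shift of a reaction energy and 0.5 kcal/mol for the change of a difference; in eight pairs out of ten the change stays at 1.0 kcal/mol or less; a lower member is named at B3LYP/def2-SVP in 267 pairs; at B3LYP-D3(BJ)/def2-SVP that member stays lower in 229, gives way in 3, and the call is too close in 35; this pair was itself counted.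

Looking ahead to the next pair of this class, no correction is applied: the difference at B3LYP/def2-SVP is taken over at B3LYP-D3(BJ)/def2-SVP, and eight times out of ten that misses by 1.0 kcal/mol or less; of the 267 ranked pairs the ranking survives in 229; single reaction energies are shifted at least twice as much, 6.4 kcal/mol against 0.5 kcal/mol in the median; what is measured is the change of level, not the error of either level.

This pair's own difference changes by 0.4 kcal/mol between the two settings, within the rule's 1.0 kcal/mol; at B3LYP/def2-SVP the lower reaction energy belongs to the trifluoromethyl member; at B3LYP-D3(BJ)/def2-SVP the call is too close.

How often such an estimate holds was counted on some computed cases of the class; for further cases it may hold less often.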